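What the forecaster could see: the structures, the bonds that change, the level and the medium. What it could not see: any number from the calculation.

The reaction as drawn: `C[N+:9](=[CH2:6])[N-:3]C(=O)C(F)(F)F.C[C:2]#[C:7]C=O>>C[N:9]1[CH2:6][C:2](C)=[C:7](C=O)[N:3]1C(=O)C(F)(F)F`. As drawn, from left to right, this step is a 1,3-dipolar cycloaddition of an azomethine imine to an alkyne. Partner A is `[CH2:6]=[N+:9](C)[N-:3]C(=O)C(F)(F)F`, which bears N3, C6 and N9, and partner B is `C[C:2]#[C:7]C=O`, which bears C2 and C7.

Reading the drawing: C6 is the methylene end of partner A, joined by a double bond to N9, which carries a methyl group and the formal plus charge. N3 carries the formal minus charge and the trifluoroacetyl group. In partner B the triple bond runs between C2, which bears a methyl group, and C7, which bears the aldehyde group. C6-C2 and N3-C7 are the two new bonds, C6-N9 drops to a single bond, and C2-C7 drops to a double bond. The product is drawn with a five-membered ring.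

The forecaster mistook C6 for the nucleophilic end of partner A, which in an azomethine imine is the terminal nitrogen, here N3. It reasoned that the trifluoroacetyl group on N3 would pull electron density away and, on that mistaken view, make N3 the poorer nucleophile. The forecaster reasoned that the aldehyde group on C7 would make C2 the electrophilic site of partner B. It expected C6 to reach toward C2 first, and that C6-C2 would be appreciably shorter at the transition state than N3-C7. The forecaster expected N3-C7 to close mainly as the ring completes.

On the barrier, the forecaster thought the trifluoroacetyl group would lower the highest filled orbital of partner A and so raise the climb relative to a simple azomethine imine. It expected the aldehyde group to lower the empty orbital of partner B and help. The forecaster judged that a stabilised partner A and an activated partner B should react moderately easily. The forecaster concluded that the transition state should be central, because the forming bonds would still be long and the step strongly exothermic.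

Now the calculation. The level is M06-2X/def2-TZVP//B3LYP-D3(BJ)/def2-SVP in the gas phase, the energies are given in electronic energy and a barrier is counted from the complex of the two partners, unless something else is named. Ring closure comes with a reaction energy of -38.7 kcal/mol in electronic energy between the minima at the two ends of the path at M06-2X/def2-TZVP//B3LYP-D3(BJ)/def2-SVP in the gas phase. For the frontier orbitals, the gap from the HOMO of partner A to the LUMO of partner B at B3LYP-D3(BJ)/def2-SVP, 5.1 eV, and the gap from the HOMO of partner B to the LUMO of partner A at B3LYP-D3(BJ)/def2-SVP, 5.1 eV, are about the same. Then the price of bending each partner into its saddle-point shape: the electronic distortion energy of partner B at B3LYP-D3(BJ)/def2-SVP in the gas phase, 12.1 kcal/mol, is smaller than that of partner A, 14.5 kcal/mol. Against that cost stands an electronic interaction energy of -21.0 kcal/mol between the two distorted partners at the transition state at B3LYP-D3(BJ)/def2-SVP in the gas phase.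

How high is the climb? On the geometries optimised at B3LYP-D3(BJ)/def2-SVP, the saddle point's and those of the minima on both sides, the barrier in electronic energy above the complex of the two partners in the gas phase comes to 20.0 kcal/mol at B3LYP-D3(BJ)/def2-SVP, 19.4 kcal/mol at B3LYP/6-31G(d), 22.0 kcal/mol at M06-2X/6-31G(d), 22.4 kcal/mol at ωB97X-D/6-311+G(d,p) and 24.1 kcal/mol at M06-2X/def2-TZVP. The blind forecast of 16.0 kcal/mol for the barrier in electronic energy above the complex of the two partners at M06-2X/def2-TZVP//B3LYP-D3(BJ)/def2-SVP in the gas phase lies 8.1 kcal/mol under the calculated value.

Now the geometry of the saddle point. The optimised structure has C6-C2 at 2.02 Å at the transition state. The forecast of 2.15 Å for C6-C2 is 0.13 Å longer than the calculated value and counts as a hit. The other forming bond comes in as N3-C7 at 2.57 Å. The forecast of 2.55 Å for N3-C7 is 0.02 Å shorter than the calculated value and counts as a hit. For scale, the ring at the far end of the path has C6-C2 at 1.52 Å at the product end of the path and N3-C7 at 1.42 Å.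

How far have the bonds come? The charges are IAO charges and the bond orders are of Wiberg's kind, in the IAO basis, at B3LYP-D3(BJ)/def2-SVP. C6-C2 has made 42% of its change in bond order at the transition state, and N3-C7 has made 14% of its change in bond order. The bonds already present in the partners carry a bond order of 1.34 for C6-N9 and a bond order of 2.37 for C2-C7. Across the pair, partner A has given up 0.05 e of charge at the transition state, and partner B has taken up 0.05 e of charge at the transition state. On average the two forming bonds stand at 28% of their change in bond order at the transition state. The blind forecast that the transition state would be central does not hold: this is an early transition state.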